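The bonds at stake are read from the drawn step, `CC[N:9]=[N+:2]=[N-:7].C[C:5]#[C:8]C1OCCO1>>CC[n:9]1[n:2][n:7][c:5](C)[c:8]1C1OCCO1`: N9-C8 and N7-C5 form, and no bond is drawn as breaking. On the left stand two molecules. In `CC[N:9]=[N+:2]=[N-:7]` the three nitrogens N9, N2 and N7 lie in a chain, with the ethyl group on N9, a formal positive charge on N2 and a formal negative charge on N7. In `C[C:5]#[C:8]C1OCCO1` a triple bond joins C5 and C8; C5 carries a methyl group, and C8 carries a ring of three carbons and two oxygens. On the right, N9, N2, N7, C5 and C8 make up a ring of five atoms, with the ethyl group still on N9 and the methyl group still on C5. N9-N2, N2-N7 and C8-C5 remain as bonds of that ring. The step drawn here, read from left to right, is a 1,3-dipolar cycloaddition of an azide to an alkyne.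

The saddle point of this step, where the reacting atoms form a ring of five atoms, and the minima on both sides were optimised at B3LYP-D3(BJ)/def2-SVP. Every other level discussed here is a single point on those structures. A barrier quoted for this step is thus a barrier at some named level. How far does it differ when the level is changed on the same structures? Which way does each shift go? And what becomes of the reaction energy? Energies are given in electronic energy at B3LYP-D3(BJ)/def2-SVP in the gas phase and a barrier is counted from the complex of the two partners, unless something else is named.

Of the two other levels, PBE0-D3(BJ)/def2-SVP keeps the basis set and replaces the functional. For this saddle point, in electronic energy in the gas phase, the change from B3LYP-D3(BJ)/def2-SVP to PBE0-D3(BJ)/def2-SVP//B3LYP-D3(BJ)/def2-SVP moves the barrier, counted from the complex of the two partners, by 0.6 kcal/mol: the two values count as about the same. The other, ωB97M-V/def2-TZVP, replaces both the functional and the basis set. On the same structures, in electronic energy in the gas phase, the change from B3LYP-D3(BJ)/def2-SVP to ωB97M-V/def2-TZVP//B3LYP-D3(BJ)/def2-SVP raises the barrier, counted from the complex of the two partners, by 3.3 kcal/mol.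

The barriers themselves come in the same sequence of levels. The calculation opens it with a barrier of 19.6 kcal/mol in electronic energy above the complex of the two partners at B3LYP-D3(BJ)/def2-SVP in the gas phase. Next stands a barrier of 19.0 kcal/mol in electronic energy above the complex of the two partners at PBE0-D3(BJ)/def2-SVP//B3LYP-D3(BJ)/def2-SVP in the gas phase. The third value for this saddle point is a barrier of 22.9 kcal/mol in electronic energy above the complex of the two partners at ωB97M-V/def2-TZVP//B3LYP-D3(BJ)/def2-SVP in the gas phase.

The remaining question concerns the two ends of the path, taken in the same sequence of levels. The computed opening value is a reaction energy of -68.8 kcal/mol in electronic energy between the minima at the two ends of the path at B3LYP-D3(BJ)/def2-SVP in the gas phase. Then comes a reaction energy of -78.4 kcal/mol in electronic energy between the minima at the two ends of the path at PBE0-D3(BJ)/def2-SVP//B3LYP-D3(BJ)/def2-SVP in the gas phase. The third value for this step is a reaction energy of -70.8 kcal/mol in electronic energy between the minima at the two ends of the path at ωB97M-V/def2-TZVP//B3LYP-D3(BJ)/def2-SVP in the gas phase.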